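Start with the bonds: in `[CH:6]#[N+:7][CH2-:4].C/[CH:8]=[N:2]/C>>C[C@H:8]1[CH:6]=[N:7][CH2:4][N:2]1C`, you have to make C6-C8 and C4-N2. As drawn, from left to right, this step is a 1,3-dipolar cycloaddition of a nitrile ylide to an imine. What is the ylide as drawn? A chain of three heavy atoms: C6 carries one hydrogen and a triple bond to N7, N7 carries the positive charge, and C4 is a methylene end with the negative charge. And the imine? C8 carries a methyl group and one hydrogen, and N2 carries a methyl group. Which bond gives way? C8-N2 drops to a single bond. What is new in the product? A five-membered ring, closed by C6-C8 and C4-N2, with no formal charge left, a double bond from C6 to N7, and C8 now a stereocentre. The geometries come from B3LYP-D3(BJ)/def2-SVP; the barriers, electronic energies in the gas phase, count from the separated molecules. 5.9 kcal/mol at B3LYP-D3(BJ)/def2-SVP, 7.5 kcal/mol at B3LYP-D3(BJ)/def2-TZVP: this step's barrier moves by +1.6 kcal/mol between the two. The class's own record, 30 steps computed alike: a median move of +1.7 kcal/mol, eight of ten from +1.3 kcal/mol to +2.7 kcal/mol: this step lies inside that span. Take the barrier at B3LYP-D3(BJ)/def2-SVP of a next step computed alike and add the median of its class; the barrier at B3LYP-D3(BJ)/def2-TZVP should lie within 1.0 kcal/mol of that: of the steps counted, eight of ten or more bear that out. With nothing added this step's barriers at B3LYP-D3(BJ)/def2-SVP and at B3LYP-D3(BJ)/def2-TZVP lie 1.6 kcal/mol apart; adding the median gives 7.6 kcal/mol and leaves 0.1 kcal/mol: within the allowance. The 30 steps counted include this step.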